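`[Rh+2:4]<-1<-2<-3<-4(<-[c]5(C)[c]4([c-]3(C)[c]1(C)[c]52C)C)([O:2]C(=[O:3])C)<-[n:5]1nc2c(nc1-c1[n+](cc(c[cH:6]1)C)[O-])C(C)(C)OC2(C)C`

The organic partner is a triazine that carries a methylated pyridine oxide ring on one carbon, is fused to a ring of carbon and oxygen bearing methyl groups, and sits on rhodium through N5. Here is the step you have to read:

`[Rh+2:4]<-1<-2<-3<-4(<-[c]5(C)[c]4([c-]3(C)[c]1(C)[c]52C)C)([O:2]C(=[O:3])C)<-[n:5]1nc2c(nc1-c1[n+](cc(c[cH:6]1)C)[O-])C(C)(C)OC2(C)C>>[Rh+2:4]1<-2<-3<-4<-5(<-[c]6([c-]2([c]3(C)[c]4(C)[c]56C)C)C)(<-[n:5]2c(nc3C(C)(OC(c3n2)(C)C)C)-c2[n+](cc(c[c:6]12)C)[O-])<-[O:2]=C([OH:3])C`

What sits on the metal? In the starting complex Rh4 carries pentamethylcyclopentadienyl and acetate. N5 of the triazine completes the set, and C6-H6 lies on the pyridine oxide ring, beside the carbon joined to the triazine. The neural network potential OrbMol v2 yielded both energies and geometries. How do you read the drawing? Arrows mark ligand atoms that lend electrons to the metal, and neighbouring carbons with arrows are held side-on as one unit. What changes? As drawn, Rh4-C6 and H6-O3 form, and C6-H6 breaks. The change drawn is a metalation of an aromatic carbon by rhodium, with the proton passed to a bound carboxylate. Look at the end form: a new ring runs through Rh4, N5, a triazine carbon, a pyridine carbon and C6, and the acetate has become acetic acid held through O2. The system is a cation with one charge, taken without a counterion. This is one step of the cycle, from a complex taken as already formed.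

A forecaster was given the drawing, the type of step and a note on the start, and no number. It pictured a crowded piano stool, with the pyridine oxide ring hanging beside the metal, C6-H6 pointing inward and the free O3 within reach of H6, and it took the step as a concerted, base-assisted deprotonation. It reasoned that the cationic metal made C6-H6 more acidic and that the electron-poor ring helped the growing carbon-metal bond, yet that ring had to rotate towards the plane of the triazine, pressing the oxide oxygen against the second triazine nitrogen with added lone-pair repulsion. The methyl groups on the fused ring seemed too remote to matter, and it settled on a moderate barrier, raised a little by that planarisation. It then weighed the end form: a cation held acetate strongly and neutral acetic acid on O2 was a weaker ligand, while the new metal-aryl bond and a possible hydrogen bond from H6 repaid much of the loss, which left the step mildly uphill. It placed the saddle point late in carbon-metal bonding, with Rh4-C6 almost formed and the proton about midway to O3.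

Now turn to the calculation. OrbMol v2 approximates ωB97M-V/def2-TZVPD, and a small network taught at this level on similar steps corrected the electronic energies. Zero-point energy is missing from the electronic energies, and a hydrogen moves in this step. Gas-phase electronic energy is meant, counted from the first minimum. How tall is the climb? The step crosses a 13.6 kcal/mol barrier. One initial conformer underlies the barrier. The barrier starts from the form with one free carboxylate arm, not from the chelate. The guess of 19.0 kcal/mol for the barrier was 5.4 kcal/mol too high. And where does the step finish? The step ends 3.0 kcal/mol below its start, and the forecast of 4.0 kcal/mol for the end minus the start proved 7.0 kcal/mol too high.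

Where does the metal stand on its way to carbon? At the saddle point Rh4-C6 reads 2.27 Å; it is 3.98 Å in the first minimum and 2.04 Å in the second minimum. On Rh4-C6 in the transition state the forecaster said 2.23 Å, which is 0.04 Å too short. What happens on the acetate side? In the first minimum Rh4-O2 is 2.01 Å, at the saddle point 2.09 Å, in the second minimum 2.17 Å. And on the triazine side? At the transition state Rh4-N5 measures 2.08 Å; it is 2.09 Å in the first minimum and 2.06 Å in the second minimum. At the transition state the angle N5-Rh4-C6 is 77°, in the second minimum 78°. The angle O2-Rh4-C6 measures 101° in the transition structure. How does the proton travel? The angle C6-H6-O3 is 164° at the saddle point. H6-O3 is 1.33 Å at the saddle and 0.98 Å in the second minimum. C6-H6 moves from 1.08 Å in the first minimum to 1.33 Å at the saddle, and the guess for C6-H6 at the transition state, 1.34 Å, ended up 0.01 Å too long.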